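I start with the ring of five reacting atoms at the saddle point, and I read them off the drawn step: `[N-:4]=[N+:8]=[O:6].C1CC1[CH:3]=[CH2:7]>>C1CC1[C@@H:3]1[N:4]=[N:8][O:6][CH2:7]1`. N4, N8 and O6 come from `[N-:4]=[N+:8]=[O:6]`. C3 and C7 come from `[CH2:7]=[CH:3]C1CC1`. The three atoms of the first molecule form a chain, with N4 at one end, N8 in the middle and O6 at the other end. The two carbons are joined by a double bond. C3 carries the three-membered carbon ring, and C7 is the methylene end.

Now the bonds. O6-C7 forms. N4-C3 forms. Each end of the chain is now tied to one alkene carbon, so a ring closes. C7-C3 drops to a single bond. O6-N8 drops to a single bond. On the right of the arrow, C3 is bonded to N4 and C7, O6 is bonded to N8 and C7, and a double bond joins N4 and N8. The three-membered ring stays on C3.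

The step drawn here, read from left to right, is a 1,3-dipolar cycloaddition of nitrous oxide to an alkene.

My questions are plain. How high is the barrier of this step? How far does that number differ from level to level? And what does the reaction energy come to at each of them?

The geometries belong to one level, B3LYP-D3(BJ)/def2-SVP. There the saddle point and the minima on both sides were optimised. Every other level here is a single point on those geometries. Now I fix my terms: here the level is B3LYP-D3(BJ)/def2-SVP in the gas phase, energies are told in electronic energy and a barrier is measured from the separated molecules, save where something else is named.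

I take the barriers one at a time. My starting number is a 24.8 kcal/mol barrier in electronic energy above the separated molecules at B3LYP-D3(BJ)/def2-SVP in the gas phase. Next I change the basis set alone, and the calculation yields a 22.1 kcal/mol barrier in electronic energy above the separated molecules at B3LYP-D3(BJ)/6-31G(d)//B3LYP-D3(BJ)/def2-SVP in the gas phase. Then I turn to the other functionals. The first of them gives a 32.4 kcal/mol barrier in electronic energy above the separated molecules at M06-2X/def2-TZVP//B3LYP-D3(BJ)/def2-SVP in the gas phase. The second gives a 29.3 kcal/mol barrier in electronic energy above the separated molecules at ωB97X-D/6-311+G(d,p)//B3LYP-D3(BJ)/def2-SVP in the gas phase.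

Now the reaction energies, in the same order. I begin with a reaction energy that comes to -6.8 kcal/mol in electronic energy between the separate, relaxed molecules of the two sides at B3LYP-D3(BJ)/def2-SVP in the gas phase. The change of basis set brings a reaction energy that comes to -11.8 kcal/mol in electronic energy between the separate, relaxed molecules of the two sides at B3LYP-D3(BJ)/6-31G(d)//B3LYP-D3(BJ)/def2-SVP in the gas phase. The next entry on my page is a reaction energy that comes to -9.4 kcal/mol in electronic energy between the separate, relaxed molecules of the two sides at M06-2X/def2-TZVP//B3LYP-D3(BJ)/def2-SVP in the gas phase. I close this list with a reaction energy that comes to -9.8 kcal/mol in electronic energy between the separate, relaxed molecules of the two sides at ωB97X-D/6-311+G(d,p)//B3LYP-D3(BJ)/def2-SVP in the gas phase.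

That leaves the shifts of the barrier, each set against the geometry's own level. I keep the same order and commit to it. The change of basis set comes up again.

Going from B3LYP-D3(BJ)/def2-SVP to B3LYP-D3(BJ)/6-31G(d)//B3LYP-D3(BJ)/def2-SVP, in electronic energy in the gas phase, lowers the barrier, counted from the separated molecules, by 2.7 kcal/mol.

Now the first of the other functionals.

Going from B3LYP-D3(BJ)/def2-SVP to M06-2X/def2-TZVP//B3LYP-D3(BJ)/def2-SVP, in electronic energy in the gas phase, raises the barrier, counted from the separated molecules, by 7.6 kcal/mol.

One level remains.

Going from B3LYP-D3(BJ)/def2-SVP to ωB97X-D/6-311+G(d,p)//B3LYP-D3(BJ)/def2-SVP, in electronic energy in the gas phase, raises the barrier, counted from the separated molecules, by 4.5 kcal/mol.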